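`C[C:4]1=[CH:5][NH:6]C(=O)C1`

Bond ledger for this step: C4-H5 forms and C5-H5 breaks. That is H5 hopping from C5 to the neighbouring carbon C4, inside the five-membered lactam `C[C:4]1=[CH:5][NH:6]C(=O)C1`. As drawn, C4-C5 drops to a single bond and C5-N6 rises to a double bond. The product `C[C@H:4]1CC(=O)[NH+:6]=[C-:5]1` carries a formal positive charge on N6 and a formal negative charge on C5, and C4 becomes a stereocentre bearing the methyl group and the former H5. The carbonyl group and the ring methylene are untouched in the drawing.

Shape at the saddle point: H5, C4 and C5 make up a three-membered ring of reacting atoms. N6 stands outside that ring, and the C5-N6 change is the one that lies outside it.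

Bookkeeping on geometries: the saddle point and the minima on both sides were optimised at B3LYP-D3(BJ)/def2-SVP in the gas phase. Every other level below is a single point on those structures.

Questions to keep open while reading on. How high is the barrier for moving H5 across C4-C5 at the geometry's own level? What do the other three levels give for the same saddle point? What does the charge-separated product cost at each of them? How far, and which way, does each level differ from the geometry's own?

Convention for these notes: energies are given in electronic energy at B3LYP-D3(BJ)/def2-SVP in the gas phase, unless something else is named, and a barrier is counted from the minimum at the reactant end of the path.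

Barriers, with the plain and dispersion-corrected variants side by side and then the two triple-zeta levels: on the geometries optimised at B3LYP-D3(BJ)/def2-SVP, the saddle point's and those of the minima on both sides, the barrier in electronic energy above the minimum at the reactant end of the path in the gas phase comes to 61.7 kcal/mol at B3LYP-D3(BJ)/def2-SVP, 61.5 kcal/mol at B3LYP/def2-SVP, 60.1 kcal/mol at M06-2X/def2-TZVP and 58.4 kcal/mol at ωB97M-V/def2-TZVP.

Reaction energies next, same order. For the geometry's own level the calculation finds a reaction energy in electronic energy between the minima at the two ends of the path at B3LYP-D3(BJ)/def2-SVP in the gas phase that comes to 39.6 kcal/mol. Leaving out the dispersion term yields a reaction energy in electronic energy between the minima at the two ends of the path at B3LYP/def2-SVP//B3LYP-D3(BJ)/def2-SVP in the gas phase that comes to 39.8 kcal/mol. The third entry is a reaction energy in electronic energy between the minima at the two ends of the path at M06-2X/def2-TZVP//B3LYP-D3(BJ)/def2-SVP in the gas phase that comes to 37.7 kcal/mol. The fourth is a reaction energy in electronic energy between the minima at the two ends of the path at ωB97M-V/def2-TZVP//B3LYP-D3(BJ)/def2-SVP in the gas phase that comes to 35.4 kcal/mol.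

Now the shifts in the barrier. On the dispersion term: at B3LYP-D3(BJ)/def2-SVP, in electronic energy, the D3(BJ) dispersion term moves the barrier, counted from the minimum at the reactant end of the path, by 0.1 kcal/mol, which counts as about the same. Then the next level in the row: set against B3LYP-D3(BJ)/def2-SVP, M06-2X/def2-TZVP//B3LYP-D3(BJ)/def2-SVP lowers the barrier, counted from the minimum at the reactant end of the path, by 1.6 kcal/mol, both in electronic energy in the gas phase. And for the remaining level: set against B3LYP-D3(BJ)/def2-SVP, ωB97M-V/def2-TZVP//B3LYP-D3(BJ)/def2-SVP lowers the barrier, counted from the minimum at the reactant end of the path, by 3.3 kcal/mol, both in electronic energy in the gas phase.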